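`N#Cc1ccc([C@@H:1]2[CH:7]=[CH:9][CH2:3][O:5][S@:2]2=O)cc1>>N#Cc1ccc(/[CH:1]=[CH:7]/[CH:9]=[CH2:3])cc1.O=[S:2]=[O:5]`

`COC[C@@H:1]1[CH:7]=[CH:9][CH2:3][O:5][S@:2]1=O>>COC/[CH:1]=[CH:7]/[CH:9]=[CH2:3].O=[S:2]=[O:5]`

The two reactions shown share their class: either one, taken from left to right as drawn, is a retro-hetero-Diels-Alder loss of sulfur dioxide from a sultine to a diene.

One group separates the two structures: C1 carries a 4-cyanophenyl group in the 4-cyanophenyl member and a methoxymethyl group in the methoxymethyl member. On the left-hand side of each reaction stands one molecule, a six-membered ring made of C1, C7, C9, C3, O5 and S2, with a second oxygen doubly bonded to S2 outside the ring. On the right-hand side stand two molecules: an open-chain diene running C1, C7, C9, C3, and sulfur dioxide, which holds S2, O5 and that second oxygen. The same bonds change in both members. C1-S2 breaks and C3-O5 breaks, and the ring is gone. C1-C7 rises to a double bond, drawn trans in both dienes. C9-C3 rises to a double bond, and so does O5-S2. C7-C9 drops to a single bond. The changed group sits directly on C1, an atom whose bonds change, on both sides: on the left C1 is also bonded to S2, on the right it is an end of the diene. In the 4-cyanophenyl member a benzene ring carbon is bonded to C1, and the cyano group stands opposite that carbon on the benzene ring, further off. In the methoxymethyl member a methylene carbon is bonded to C1, and the ether oxygen with its methyl group stands beyond it, further off.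

Only the medium changes; the reaction energies stay electronic and at B3LYP-D3(BJ)/def2-SVP; lower means more negative or less positive, and a lower member is named only where the two differ by more than 1.0 kcal/mol; one definition serves both members: right-hand side less left-hand side, taken between the separate, relaxed molecules of the two sides; in the solvent model no structure is relaxed again: reactants and products stand as optimised in the gas phase.

In the gas phase, 10.8 kcal/mol is computed as the reaction energy of the 4-cyanophenyl member, 15.2 kcal/mol as that of the methoxymethyl member; the 4-cyanophenyl member's reaction energy is the lower of the two, by 4.4 kcal/mol.

The 4-cyanophenyl member's reaction energy in a conductor-like polarizable continuum model of acetonitrile amounts to 10.8 kcal/mol, the methoxymethyl member's to 15.5 kcal/mol; the two differ by 4.7 kcal/mol, with the 4-cyanophenyl member the lower.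

The methoxymethyl member's reaction energy less the 4-cyanophenyl member's equals the energy of an exchange on paper, in which the methoxymethyl member's reaction runs forwards and the 4-cyanophenyl member's backwards.

From the gas phase to the conductor-like model of acetonitrile, 0.0 kcal/mol is the shift of the 4-cyanophenyl member's reaction energy and +0.3 kcal/mol that of the methoxymethyl member's; with its sign, the difference is +4.4 kcal/mol before and +4.7 kcal/mol after the change, 0.3 kcal/mol apart.

For this class the count runs over 306 pairs, which draw on 266 reactions: a pair's difference changes by a median of 0.3 kcal/mol, against 0.6 kcal/mol for a reaction energy alone, both as sizes; in eight pairs out of ten the change is 0.7 kcal/mol or less; a lower member can be named in the gas phase in 159 pairs: in the conductor-like model of acetonitrile the same member is lower in 140, the other in none, and the call is too close in 19; this pair is one of the pairs counted for the class.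

In the case of one more pair from this class, take the difference in the conductor-like model of acetonitrile to be its value in the gas phase: within 0.7 kcal/mol of that value eight times out of ten; the ranking is kept in 140 of 159 ranked pairs; for a single reaction energy the median shift is 0.6 kcal/mol: at least twice a difference's 0.3 kcal/mol; the accuracy of the continuum model is not what these counts test.

This pair: a change of 0.3 kcal/mol in the difference, within the 0.7 kcal/mol that covers eight pairs in ten; the ranking is the same both times: the 4-cyanophenyl member lies lower in the gas phase and in the conductor-like model of acetonitrile.

How often such an estimate holds was counted on some computed cases of the class; for further cases it may hold less often.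

Oxidised sulfur needs a larger basis than def2-SVP. On the same geometries the more reliable ωB97M-V/def2-TZVP gives gas-phase reaction energies of +5.7 kcal/mol for the 4-cyanophenyl member and +8.7 kcal/mol for the methoxymethyl member.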